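`FC(F)(F)c1cccc(-[n:6]2[n:1][n:2][c:9](C(F)(F)F)[n:8]2)c1`

I start with what hangs on the ring: a trifluoromethyl group on the ring carbon C9, and a phenyl ring on the ring nitrogen N6. The reaction as drawn is `FC(F)(F)c1cccc(-[n:6]2[n:1][n:2][c:9](C(F)(F)F)[n:8]2)c1>>FC(F)(F)c1cccc([N-:6][N+:8]#[C:9]C(F)(F)F)c1.[N:1]#[N:2]`. As drawn, from left to right, this step is a loss of dinitrogen from a 2,5-disubstituted tetrazole to a nitrile imine.

The heterocycle is a five-membered ring of four nitrogens and one carbon. Going round it from the nitrogen that holds the phenyl ring, N6 is bonded to N1, N1 to N2, N2 to C9, C9 to N8, and N8 back to N6. So C9 sits between N2 and N8, and N6 and N8 are neighbours. The phenyl ring carries a trifluoromethyl group of its own, meta to the carbon that holds N6. N1, N2 and N8 carry no substituent; the two adjacent atoms N1 and N2 are the pair that leaves.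

Two ring bonds break: C9-N2 and N6-N1. That opens the ring at two places, so N1 and N2 come away as one unit, and N6 stays attached to N8. Neither trifluoromethyl group and no bond of the phenyl ring changes as drawn. The departing pair is dinitrogen, `[N:1]#[N:2]`, with N1-N2 drawn as a triple bond. The other product, `FC(F)(F)[C:9]#[N+:8][N-:6]c1cccc(C(F)(F)F)c1`, is an open chain: C9-N8 is now drawn as a triple bond, C9 bears the trifluoromethyl group, N8 carries the formal positive charge, and N6 carries the formal negative charge and the phenyl ring.

On geometries from B3LYP-D3(BJ)/def2-SVP throughout: electronic energies in the gas phase, with barriers from the reactant at its lowest located minimum. Between B3LYP-D3(BJ)/def2-SVP and B3LYP-D3(BJ)/def2-TZVP this step's barrier moves by -3.4 kcal/mol: from 39.2 kcal/mol to 35.8 kcal/mol. The class's own record, 171 steps computed alike: a median move of -3.5 kcal/mol, eight of ten from -3.8 kcal/mol to -3.1 kcal/mol: this step lies inside that span. A next step of this class computed alike: its barrier at B3LYP-D3(BJ)/def2-SVP plus the class's median, give or take 0.4 kcal/mol, is what to expect at B3LYP-D3(BJ)/def2-TZVP: it held in eight of ten or more of these steps. For this step too the sum came within the allowance: 35.7 kcal/mol, 0.1 kcal/mol from its barrier at B3LYP-D3(BJ)/def2-TZVP; without the median added the miss is 3.4 kcal/mol; this step is one of the 171 steps counted.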